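Good morning, everyone; open your notes at the reactant end of the path, where every bond stands as drawn. You have two molecules, and here is the whole step: `C[N+:7](=[CH2:6])[N-:9]C(=O)C(F)(F)F.Clc1cccc([C:5]#[CH:3])c1>>C[N:7]1[CH2:6][C:5](c2cccc(Cl)c2)=[CH:3][N:9]1C(=O)C(F)(F)F`. The step drawn here, read from left to right, is a 1,3-dipolar cycloaddition of an azomethine imine to an alkyne.

Read the left-hand side with me. In `[CH2:6]=[N+:7](C)[N-:9]C(=O)C(F)(F)F`, N7 carries a methyl group and the formal positive charge, and it is doubly bonded to the methylene carbon C6. Its other neighbour, N9, carries the formal negative charge and the trifluoroacetyl group. C6 and N9 are the two ends of a three-atom unit with N7 in the middle. Now take the partner, `[CH:3]#[C:5]c1cccc(Cl)c1`. Its triple bond joins C5, which bears the chlorophenyl ring, to C3, which bears a hydrogen.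

Compare the right-hand side and you find two new bonds: C6-C5 forms, and N9-C3 forms. C6-N7 drops to a single bond. C5-C3, a triple bond on the left, is a double bond on the right. The product as drawn holds a five-membered ring, with the methyl group on one nitrogen and the trifluoroacetyl group on the other.

That much you can read from the structures; the rest has to come from the calculation. Let me fix our terms. Unless something else is named, an energy here is an electronic energy at B3LYP-D3(BJ)/def2-SVP in the gas phase and a barrier is counted from the complex of the two partners. Also, by bond order is meant the Wiberg bond order in the IAO basis.

How long are C6-C5 and N9-C3 at our opening stop on the path? 25% into the stretch of the path in which the bonds change, the electronic energy at B3LYP-D3(BJ)/def2-SVP in the gas phase stands at 10.5 kcal/mol above the complex of the two partners; C6-C5 is 2.46 Å long (bond order 0.15), N9-C3 is 2.31 Å long (0.17).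

Where on the way does the transition state lie? The transition state is reached at 38% of the stretch of the path in which the bonds change. How high does it stand? The calculation gives a 12.1 kcal/mol barrier at B3LYP-D3(BJ)/def2-SVP in the gas phase, in electronic energy, above the complex of the two partners. Beside it stands a 15.0 kcal/mol barrier at ωB97M-V/def2-TZVP//B3LYP-D3(BJ)/def2-SVP in the gas phase, in electronic energy, above the complex of the two partners.

How far have the new bonds come at that point? The two forming bonds have made 28% of their change in bond order at the transition state, on average: by that measure (under 40% early, over 60% late) it is early; where it lies on the way, in per cent of the stretch, is another measure. The path has a single stage.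

Now turn once more to C6 and C5, and to N9 and C3. 75% into the stretch of the path in which the bonds change, the electronic energy at B3LYP-D3(BJ)/def2-SVP in the gas phase stands at 14.4 kcal/mol below the complex of the two partners; C6-C5 is 1.68 Å long (bond order 0.86), N9-C3 is 1.80 Å long (0.79).

Remember, at 75% of that stretch the path is not yet at its end: the energy there lies 42.7 kcal/mol above the minimum at the product end of the path. The step comes with a -57.1 kcal/mol reaction energy at B3LYP-D3(BJ)/def2-SVP in the gas phase, in electronic energy, between the minima at the two ends of the path.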